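How do the bonds change in `C=C/[CH:5]=[N+:6](/C)[O-:2].C[C:8]([N+](=O)[O-])=[CH2:3]>>C=C[C@H:5]1[N:6](C)[O:2][CH2:3][C@@:8]1(C)[N+](=O)[O-]`, and how high is the barrier for it?

Two bonds have to be made, C5-C8 and O2-C3, and no pair of atoms is parted on the way. C5-N6 drops to a single bond, and C8-C3 drops to a single bond. Those are the changes you can see in the drawing, so let us read each partner with them in mind.

In the nitrone `C=C/[CH:5]=[N+:6](/C)[O-:2]`, C5 carries a vinyl group and one hydrogen and is double-bonded to N6. N6 bears a methyl group and a formal positive charge. O2 is singly bonded to N6 and bears a formal negative charge. The chain O2, N6, C5 is therefore a unit of three atoms, and each of its two ends takes a new bond.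

In the nitroalkene `C[C:8]([N+](=O)[O-])=[CH2:3]`, C3 is a methylene end, double-bonded to C8, and C8 carries a methyl group and a nitro group. These two carbons are the other two atoms of the new ring.

Now join the ends: C5 meets C8, and O2 meets C3. Walk round the product `C=C[C@H:5]1[N:6](C)[O:2][CH2:3][C@@:8]1(C)[N+](=O)[O-]` and the ring runs C5, N6, O2, C3, C8 and back to C5, which makes five ring atoms, with the nitrogen and the oxygen side by side. The formal charges of the nitrone are gone in this structure: N6 is a neutral ring nitrogen with its methyl group, and O2 is a neutral ring oxygen between N6 and C3. C5 now has four neighbours: the vinyl group, its hydrogen, N6 and C8. C8 has four as well: its methyl group, the nitro group, C3 and C5. Both carbons are stereocentres as drawn. C5-C8 and O2-C3 form in the same step, and the saddle point of that step is exo, with the reacting atoms in a ring of five atoms.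

Each number in a solvent rests on single points at the gas-phase geometries, in electronic energy at B3LYP-D3(BJ)/def2-SVP, and is set against the gas phase; the barrier is counted from the complex of the two partners; up to 0.5 kcal/mol counts as about the same.

The calculation finds a barrier of 15.3 kcal/mol in the gas phase.

With the conductor-like model, acetonitrile lowers the barrier by 1.2 kcal/mol; toluene lowers it by 0.5 kcal/mol: the second counts as about the same as in the gas phase.

With SMD, acetonitrile lowers the barrier by 1.2 kcal/mol; toluene lowers it by 0.2 kcal/mol: the second counts as about the same as in the gas phase.

For each solvent the two continuum models, the conductor-like one and SMD, give barriers within 0.5 kcal/mol of each other.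

By charge is meant the IAO charge.

The labelled atoms are C5, N6 and O2 of the nitrone and C3 and C8 of the nitroalkene as drawn: C5-C8 and O2-C3 form between them, and C5-N6 and C8-C3 each drop to a single bond.

Signs aside, the labelled atoms bear 0.43 e less charge at the transition state than at the reactant end of the path.

Of every 100 steps computed alike whose labelled atoms bear over 0.10 e less charge, signs aside, at the transition state, acetonitrile in the conductor-like model lowers the barrier in 31, leaves it about the same in 35 and raises it in 34: this step is one of the 31 with the lower barrier; in SMD acetonitrile lowers this step's barrier.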